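`N#CC[N:8]=[N+:6]=[N-:7].CC(=O)[C:2](C)=[CH2:1]`

Two bonds have to be made, N8-C2 and N7-C1, and nothing drawn has to be cut outright. That is the claim of the arrow; what has to be known is how the path gets there.

Start with what the structures show. The azide `N#CC[N:8]=[N+:6]=[N-:7]` carries a chain of three nitrogens: N8, which holds the cyanomethyl group, then N6 with a formal positive charge, then the terminal N7 with a formal negative charge. The enone `CC(=O)[C:2](C)=[CH2:1]` has a carbon-carbon double bond between the methylene carbon C1 and C2, and C2 bears both a methyl group and the acetyl group. In the product `CC(=O)[C@:2]1(C)[N:8](CC#N)[N:6]=[N:7][CH2:1]1` these five atoms are joined in a ring: C1, C2, N8, N6, N7. C2-C1 drops to a single bond. N8-N6 drops to a single bond as well. N6 and N7 remain doubly bonded in the drawing, and the formal charges are gone. The reacting atoms form a ring of five atoms at the transition state, with the acetyl carbonyl group s-trans to the C2-C1 double bond.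

Three questions stay open. How long are the two new contacts at given points of the path, and what bond orders go with them? Where on the path does the transition state lie? How high is it?

Before any number, two conventions. On energies: what follows is electronic energy at B3LYP-D3(BJ)/def2-SVP in the gas phase wherever nothing else is named, with each barrier counted from the complex of the two partners. On bonding: charges are IAO charges and bond orders are Wiberg bond orders in the IAO basis.

The place to look is the pair of gaps between the ends of the azide and the two alkene carbons. In the calculation, at 25% of the stretch of the path in which the bonds change the electronic energy at B3LYP-D3(BJ)/def2-SVP in the gas phase is 15.2 kcal/mol above the complex of the two partners, with N8-C2 at 2.36 Å (bond order 0.13), N7-C1 at 2.29 Å (0.20).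

Does the path show any pause between the two closures? Along the path the bonds change in one stage.

Where, then, is the top? The computed path has a definite place for it: the transition state lies at 43% of the stretch of the path in which the bonds change. By another measure, judged by how far the bond changes have come, the transition state is early.

How high is that top? The climb comes out as a 17.9 kcal/mol barrier in electronic energy above the complex of the two partners at B3LYP-D3(BJ)/def2-SVP in the gas phase. A sceptic asks whether one functional is to be trusted with this figure; on the same geometry a second treatment yields a 22.2 kcal/mol barrier in electronic energy above the complex of the two partners at ωB97M-V/def2-TZVP//B3LYP-D3(BJ)/def2-SVP in the gas phase.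

How do the two forming bonds progress individually? For the bond to the substituted carbon, N8-C2 reaches half of its change at 61% of the stretch of the path in which the bonds change. For the bond to the methylene carbon, N7-C1 reaches half of its change at 49% of that stretch.

What remains to be checked is the product side, past the top, again at the same two contacts and the energy that goes with them: at 75% of the stretch of the path in which the bonds change the electronic energy at B3LYP-D3(BJ)/def2-SVP in the gas phase is 5.7 kcal/mol above the complex of the two partners, with N8-C2 at 1.91 Å (bond order 0.61), N7-C1 at 1.66 Å (0.84).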